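A: The bonds to make and break can be read from `FC(F)(F)[C:2](/[CH:6]=[CH:5]\[CH:3]=[CH2:7])=[O:4]>>FC(F)(F)[C:2]1=[CH:6][CH:5]=[CH:3][CH2:7][O:4]1`. The one bond to make is C7-O4, and no bond breaks outright, yet five further bonds change their order.

B: Where do the two ends of that new bond stand in the reactant?

A: O4 is the carbonyl oxygen on C2, and C7 is the terminal methylene carbon of the chain. Between C2 and C7 run C6, C5 and C3. C5-C6 is drawn cis, so C2 and C3 stand on the same side of that double bond.

B: And the trifluoromethyl group?

A: It stands on C2 on both sides of the arrow, and none of its own bonds changes.

B: Go round the remaining bonds, one at a time.

A: C2-O4 drops to a single bond. C6-C2 rises to a double bond. C5-C6 drops to a single bond. C3-C5 rises to a double bond. C7-C3 drops to a single bond.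

B: What does that do to the count of double bonds?

A: The reactant as drawn has three double bonds and the product has two, and the new C7-O4 single bond closes the ring.

B: Describe that ring as drawn, and tell me whether any hydrogen moves.

A: The product holds a six-membered ring of O4, C2, C6, C5, C3 and C7. O4 stands between C2 and C7 with two single bonds, and C7 is the one methylene carbon of the ring. No hydrogen moves: C7 keeps its two, and C3, C5 and C6 keep one each.

B: How high is the climb to the saddle point between these two structures?

A: No structure was relaxed in a solvent: each number there rests on single points at the gas-phase geometries and is set against the gas phase; energies are electronic, at B3LYP-D3(BJ)/def2-SVP, the barrier counted from the minimum at the reactant end of the path; 0.5 kcal/mol or less counts as about the same. For this ring closure the calculation gives a barrier of 16.4 kcal/mol in the gas phase.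

B: Acetonitrile raises the barrier by 0.1 kcal/mol in the conductor-like model and lowers it by 0.5 kcal/mol in SMD: both count as about the same as in the gas phase.

A: Toluene leaves the barrier unchanged to the tenth of a kcal/mol in the conductor-like model and lowers it by 0.5 kcal/mol in SMD: both count as about the same as in the gas phase.

B: Between the two solvents in the conductor-like model the barrier differs by 0.1 kcal/mol, which counts as about the same.

A: The charges are IAO charges. The labelled atoms are the carbonyl oxygen O4, C2 bearing the trifluoromethyl group, the chain carbons C6, C5 and C3, and the methylene carbon C7; at them C7-O4 forms, C2-O4, C5-C6 and C7-C3 drop to single bonds, and C6-C2 and C3-C5 rise to double bonds.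

B: The labelled atoms bear about as much charge, whatever its sign, at the transition state as at the reactant end of the path.

A: Take 100 steps computed alike whose labelled atoms bear about as much charge, signs aside, at the transition state: acetonitrile in the conductor-like model lowers the barrier in 51 of them, leaves it about the same in 33 and raises it in 16; this step is among the 33 with about the same barrier; in SMD acetonitrile leaves this step's barrier about the same.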